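Take the drawing first: `[O-:3][C:6](=O)N[C@H]1CCCN([C@H]1CO[C@H]1CC[C@@H](C(C)C)CC1)C(=O)C.C[CH2:9][Br:8]>>C(C)([C@H]1CC[C@@H](OC[C@@H]2N(C(=O)C)CCC[C@@H]2N[C:6]([O:3][CH2:9]C)=O)CC1)C.[Br-:8]`. O3 bears the negative charge and stands on C6, which also carries a doubly bonded oxygen and a nitrogen; that nitrogen joins C6 to a ring. C9 is a methylene carbon with a methyl group on one side and Br8 on the other. Between the two sides of the drawing the O3-C9 bond forms, the C9-Br8 bond breaks, and Br8 appears as the bromide ion. What happens here is a halide displacement at carbon by a carbamate anion.

What has to be known before anyone quotes a barrier for this step? How high does the saddle point stand, in which kind of energy, and from which zero is the height counted? Any height needs its terms; here, gas-phase electronic energy is meant, measured from the separated molecules, unless noted. Both energies and geometries stem from the neural network potential OrbMol v2.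

How high, then? The calculation gives the step a barrier that comes to 2.7 kcal/mol above the separate molecules, in electronic energy. Is that number the barrier, or only one kind of barrier? The next kind of energy to ask about is free energy, and its treatment of low modes needs a word. After Grimme, each vibration's entropy lies between that of a harmonic oscillator and that of a free rotor, the softer the vibration the closer to the rotor, while zero-point energy and enthalpy stay harmonic. What does that kind of energy do to the number? On the scale of free energy (Grimme's treatment of low modes, 1 atm and 298 K), the barrier from the separate molecules lies 13.7 kcal/mol higher than in electronic energy. The step then has a barrier that comes to 16.4 kcal/mol above the separated molecules, in free energy. The path began from one starting conformer.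

One question remains: from where is the barrier counted? Two partners allow two zeros. With the second of them, the step has a barrier that comes to 15.6 kcal/mol above the partners' complex, in electronic energy. How far apart do the two zeros lie? Counting from the two partners' complex instead of the separated molecules adds 12.9 kcal/mol to the electronic barrier. And the second zero in the other kind of energy? There the computation gives a barrier that comes to 16.1 kcal/mol above the complex of both partners, in free energy. The potential imitates ωB97M-V in def2-TZVPD.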